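`CCO[C:6](/[CH:1]=[N:8]/C)=[CH:7]/[O:3][C:5](C)=O`

An acetyl group on O3 and a methyl group on N8 stand at the two ends of the reacting chain in `CCO[C:6](/[CH:1]=[N:8]/C)=[CH:7]/[O:3][C:5](C)=O>>CCO/[C:6](=[CH:1]/[N:8](C)[C:5](C)=O)[CH:7]=[O:3]`. As drawn, from left to right, this step is a 1,5-shift of an acyl group from oxygen to nitrogen. In the reactant, O3 is the single-bonded oxygen of an enol ester: it links the acetyl carbon C5 to C7, a carbon with one hydrogen and a double bond to C6. C6 bears an ethoxy group and is joined to C1, a carbon with one hydrogen and a double bond to the imine nitrogen N8. Five atoms make up the chain from O3 through C7, C6 and C1 to N8. N8-C5 forms and O3-C5 breaks. Along the chain, C1-C6 rises to a double bond, N8-C1 drops to a single bond, C7-O3 rises to a double bond, and C6-C7 drops to a single bond. The product is an aldehyde at C7, with O3 as its carbonyl oxygen, and an enamide at N8, which is bonded to the methyl group, the acetyl carbon C5 and the vinylic carbon C1. A barrier is counted from the reactant at its lowest located minimum; nothing was optimised in a solvent model: the gas-phase geometries are kept, and the energy in such a model is computed on them as they are; all barriers rest on electronic energies from B3LYP-D3(BJ)/def2-SVP. For this step the calculation gives a barrier of 13.9 kcal/mol in the gas phase and of 11.5 kcal/mol in a conductor-like polarizable continuum model of acetonitrile, and the shift is -2.4 kcal/mol. Among the steps counted for the class, 155 in all, the median shift of the barrier is -1.8 kcal/mol; eight of ten lie between -2.9 kcal/mol and -0.5 kcal/mol; this step, itself counted, lies within that span. Should a further step of the class come up, take 1.8 kcal/mol off its barrier in the gas phase to estimate the one in the conductor-like model of acetonitrile; that estimate has a margin of 1.3 kcal/mol (so far does the span reach from its median); the margin tells how well the one medium's barrier can stand in for the other's, nothing on the continuum model's accuracy; the margin of this class is larger than half of its median shift (1.3 kcal/mol against 1.8 kcal/mol): in eight of ten counted steps the barrier shifts the same way, by -2.9 kcal/mol at one end and -0.5 kcal/mol at the other. This step's barrier by the rule is 13.9 kcal/mol less 1.8 kcal/mol, which is 12.1 kcal/mol, beside 11.5 kcal/mol computed in the conductor-like model of acetonitrile; the gap, 0.6 kcal/mol, lies inside the margin; without the 1.8 kcal/mol of the rule the gap is 2.4 kcal/mol.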